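Where on its path does the saddle point of the step `O=[C:1]1[O:8][CH2:2][CH:3]=[CH:9][C@H:6]1C(F)(F)F>>O=[C:1]=[O:8].FC(F)(F)/[CH:6]=[CH:9]\[CH:3]=[CH2:2]` lie, and where does that place the step among others of its class?

The trifluoromethyl group sits on C6, which also carries one hydrogen and is the one stereocentre of the reactant `O=[C:1]1[O:8][CH2:2][CH:3]=[CH:9][C@H:6]1C(F)(F)F`. C6 is bonded to C1, the carbonyl carbon, and to C9, a vinylic carbon. C1 bears the carbonyl oxygen and the ring oxygen O8, so C1 and O8 belong to an ester group, and C6 stands directly next to that group. O8 is bonded on its other side to C2, a methylene carbon that carries two hydrogens and no other group. C2 is joined to C3, and C3 and C9 are the two carbons of the drawn double bond, each with one hydrogen. Counting C1, O8, C2, C3, C9 and C6 gives a ring of six atoms in the drawn reactant.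

As drawn, from left to right, this step is a retro-hetero-Diels-Alder loss of carbon dioxide from a 3,6-dihydro-2-pyranone to a diene.

Two bonds break in this step, and both are ring bonds. C6-C1 breaks; it joins the carbon with the trifluoromethyl group to the carbonyl carbon. C2-O8 breaks; it joins the methylene carbon to the ester oxygen. The ring is thus cut in two places, and two fragments separate. One fragment holds C1, O8 and the carbonyl oxygen: it is carbon dioxide, `O=[C:1]=[O:8]`. In it O8-C1 rises to a double bond, and the bond from C1 to the carbonyl oxygen is drawn double on both sides. The other fragment holds C2, C3, C9 and C6 with the trifluoromethyl group: it is the diene `[CH2:2]=[CH:3]/[CH:9]=[CH:6]\C(F)(F)F`. There C6-C9 rises to a double bond, C3-C2 rises to a double bond, and C9-C3 drops to a single bond. The trifluoromethyl group stays on C6, which is now one end of the diene, and C2 is its methylene end. C6 is no longer a stereocentre, and the diene is drawn with the trifluoromethyl group and the vinyl group cis across C6-C9. Every pair of atoms bonded in the products is already bonded in the reactant, so no new connection between atoms is made.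

How far a bond has come means the share that it has made of its change in Wiberg bond order between the path's two ends; energies are electronic, at B3LYP-D3(BJ)/def2-SVP, in the gas phase, counted from the minimum at the reactant end of the path. The step has a barrier of 46.2 kcal/mol and a reaction energy of +0.2 kcal/mol. The saddle point has C6-C1 at 1.86 Å (bond order 0.54) and C2-O8 at 2.14 Å (bond order 0.30). 55%: so far, on the mean, the two breaking bonds have come at the saddle point; over 409 steps of the class, computed alike, the median is 53%, and the middle eight tenths run from 50% to 56%: this step lies at the upper edge of that span, within a point of its end. Up to a reaction energy of -0.4 kcal/mol, their median, these steps make up the half with the lower reaction energies, with saddle points at a median of 53%; the other half at 54%: within a point of each other: in this class the two halves do not part; this step is of the half with the higher reaction energies. Three classes computed alike, in the order of their median reaction energies, each with that median and with the median of how far the bonds have come at its saddle points: 233 steps of the kind a 1,3-dipolar cycloaddition of a diazo compound to an alkyne: -44.0 kcal/mol, 27%; 66 steps of the kind a transfer of two hydrogens from formic acid to a carbonyl group, drawn as one step: -17.7 kcal/mol, 42%; this step's own class, 409 steps: -0.4 kcal/mol, 53%. Of every 100 steps of this step's class 0 have the bond in C6-C1's place further along at the saddle point, 100 the one in C2-O8's place, and in 0 the two are level or no call can be made; in this step C2-O8 is the further along. In this step's class the bonds have come within 3 points of the class's median in eight of ten or more of the steps: so much to allow for on a next step of the class.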